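The one bond that has to break in `N#C[C:9]1(C#N)[CH2:5][N:4]1c1ccc(-c2ccccc2)cc1>>N#C[C-:9](C#N)[N+:4](c1ccc(-c2ccccc2)cc1)=[CH2:5]` is C9-C5, a ring bond between two carbons, and no bond forms between atoms that were apart. The reactant is a neutral three-membered ring built from one nitrogen and two carbons. N4 is the ring nitrogen: both ring carbons are bonded to it, and outside the ring it carries an aryl group, a phenyl ring with a second phenyl ring in the position para to nitrogen. C5 is a methylene carbon with two hydrogens. C9 is the fully substituted ring carbon, and it bears two cyano groups, each attached through its own carbon. The two ends of the breaking bond are unlike as drawn: C5 has hydrogens as its substituents, C9 has cyano groups. The product is an open chain, with the ring gone. N4-C5 rises to a double bond, which gives N4 a formal positive charge and makes C5 a methylene end. C9 now bears a formal negative charge. The two formal charges stand on neighbouring atoms, N4 and C9, in a molecule that is neutral overall.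

The numbers of 49 reactions of our own computing, each, as drawn, a ring opening of an aziridine to an azomethine ylide, stand together on a card (a summary in numbers, counted over reactions of one class) of this reaction's class; without exception they start from an aziridine-2,2-dicarbonitrile with an aryl or hetaryl group on nitrogen. Electronic energies throughout, at ωB97M-V/def2-TZVP//B3LYP-D3(BJ)/def2-SVP in the gas phase; barriers are measured from the minimum at the reactant end of the path. The card's barriers have a median of 32.6 kcal/mol; eight of ten lie between 32.1 kcal/mol and 33.5 kcal/mol. On its own members, one left out at a time, the card's estimate errs by 0.6 kcal/mol on the mean and stays within two kcal/mol for 98% of them. The other members' median gives this reaction 32.6 kcal/mol. The calculation on this reaction itself puts the barrier at 32.1 kcal/mol. This reaction's barrier falls at the lower edge of the span of eight of ten of the card's barriers, within 0.1 kcal/mol of that end. The estimate is 0.5 kcal/mol too high; this miss is about as large as the card's mean error, 0.6 kcal/mol. At the saddle point, for C9-C5 eight of ten of the card's reactions have 2.00 Å to 2.02 Å, the card estimates 2.01 Å, and the calculation gives 2.00 Å.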